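I start from the drawing: `Fc1ccc([N:2]=[N+:5]=[N-:4])cc1.C[C:9](C(=O)C(F)(F)F)=[CH2:8]>>C[C@:9]1(C(=O)C(F)(F)F)[N:4]=[N:5][N:2](c2ccc(F)cc2)[CH2:8]1`. N2 carries the fluorophenyl ring, and N5 is the central azide nitrogen. N4 is the bare terminal nitrogen. In the other molecule, C8 is a methylene end with two hydrogens. C9 carries a methyl group and a carbonyl group, and that carbonyl carbon bears a trifluoromethyl group. So the two ends of the azide meet the two ends of the double bond. N2-C8 forms. N4-C9 forms. C8-C9 drops to a single bond. N2-N5 drops to a single bond as well. The product has a ring of five atoms: C9, N4, N5, N2 and C8.

The step drawn here, read from left to right, is a 1,3-dipolar cycloaddition of an azide to an alkene.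

What should the energies look like? The forecaster reasoned that the trifluoromethyl ketone would lower the empty orbital of the alkene. It expected the filled azide orbital to feed into that empty orbital. The forecaster judged that the methyl group on C9 would slightly raise the barrier and trim the energy released. The forecaster argued that the step should be clearly downhill because the ring would gain two strong sigma bonds.

Now I need numbers, and I fix the convention for them. Unless the sentence names something else, read every energy as electronic energy at ωB97M-V/def2-TZVP on geometries from B3LYP-D3(BJ)/def2-SVP in the gas phase and every barrier as measured from the separated molecules.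

I take the climb to the saddle point. It comes out as a barrier that comes to 15.6 kcal/mol above the separated molecules, in electronic energy at ωB97M-V/def2-TZVP//B3LYP-D3(BJ)/def2-SVP in the gas phase. The blind forecast of 21.0 kcal/mol for the barrier in electronic energy above the separated molecules at ωB97M-V/def2-TZVP//B3LYP-D3(BJ)/def2-SVP in the gas phase came out 5.4 kcal/mol too high.

Next I hold the structures still and change the method. With the saddle point and the minima on both sides kept as optimised at B3LYP-D3(BJ)/def2-SVP, the barrier in electronic energy above the separated molecules in the gas phase comes to 9.7 kcal/mol at B3LYP-D3(BJ)/def2-SVP, 8.5 kcal/mol at B3LYP-D3(BJ)/6-31G(d), 14.9 kcal/mol at ωB97X-D/6-311+G(d,p) and 15.6 kcal/mol at ωB97M-V/def2-TZVP.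

I want the shifts too, each counted against the level that built the geometries. In electronic energy in the gas phase, the change from B3LYP-D3(BJ)/def2-SVP to B3LYP-D3(BJ)/6-31G(d)//B3LYP-D3(BJ)/def2-SVP lowers the barrier, counted from the separated molecules, by 1.2 kcal/mol. Next, in electronic energy in the gas phase, the change from B3LYP-D3(BJ)/def2-SVP to ωB97X-D/6-311+G(d,p)//B3LYP-D3(BJ)/def2-SVP raises the barrier, counted from the separated molecules, by 5.2 kcal/mol.

Where does the step lead? The path ends with a reaction energy of -21.4 kcal/mol between the minima at the two ends of the path, in electronic energy at ωB97M-V/def2-TZVP//B3LYP-D3(BJ)/def2-SVP in the gas phase. The same two minima also carry a reaction energy of -16.3 kcal/mol between the minima at the two ends of the path, in electronic energy at B3LYP-D3(BJ)/def2-SVP in the gas phase. The two sides show a reaction energy of -26.2 kcal/mol between the separate, relaxed molecules of the two sides, in electronic energy at ωB97M-V/def2-TZVP//B3LYP-D3(BJ)/def2-SVP in the gas phase. The blind forecast of -30.0 kcal/mol for the reaction energy in electronic energy between the separate, relaxed molecules of the two sides at ωB97M-V/def2-TZVP//B3LYP-D3(BJ)/def2-SVP in the gas phase came out 3.8 kcal/mol too low.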